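Which bonds have to be made and broken in `C[C:3](=[O:8])[N:4](C)[SiH3:6]>>C/[C:3]([O:8][SiH3:6])=[N:4]\C`?

Si6-O8 forms and Si6-N4 breaks. As drawn, from left to right, this step is a 1,3-shift of a silyl group from nitrogen to oxygen. Neither side has a ring or a formal charge. On the left stands an amide: C3 carries a methyl group, a double bond to O8 and a single bond to N4. Besides Si6, N4 carries a methyl group, and O8 is bonded to C3 alone. Si6 bears three hydrogens on both sides. On the right stands a silyl imidate: C3 carries the same methyl group, a single bond to O8 and a double bond to N4. O8 now links C3 to Si6, and N4 is bonded to C3 and its methyl carbon alone. The drawing changes at C3 as well: N4-C3 rises to a double bond and C3-O8 drops to a single bond.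

One set of geometries, optimised at B3LYP-D3(BJ)/def2-SVP, serves both levels; each reaction energy is taken between the reactant and the product, each at its lowest located minimum; electronic energies in the gas phase are used throughout. From M06-2X/def2-TZVP to ωB97M-V/def2-TZVP this step's reaction energy goes from 3.0 kcal/mol to 3.8 kcal/mol, a shift of +0.8 kcal/mol. Over 198 counted steps of this class, the median shift is +0.9 kcal/mol and eight of ten fall between +0.5 kcal/mol and +1.4 kcal/mol; this step, one of those counted, lies inside that span. As to a further step of the class, its reaction energy at M06-2X/def2-TZVP plus 0.9 kcal/mol stands for the one at ωB97M-V/def2-TZVP, give or take 0.5 kcal/mol, that span's farthest reach from its median; the margin is on the shift between the two levels alone, not on how accurate either level is. This step by the rule: 3.0 kcal/mol plus 0.9 kcal/mol comes to 3.9 kcal/mol, where ωB97M-V/def2-TZVP gives 3.8 kcal/mol, a gap of 0.1 kcal/mol, inside the margin.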